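The bonds to be made and broken are read from the drawn reaction `COC(=O)[c:1]1c(=O)o[cH:3][cH:9][cH:6]1.CS/[CH:2]=[CH:4]/C>>COC(=O)[C@@:1]12C(=O)O[C@@H:3]([CH:9]=[CH:6]1)[C@H:4](C)[C@H:2]2SC`. As drawn, from left to right, this step is a Diels-Alder reaction of a 2-pyrone with an alkene. Two bonds have to be made, C1-C2 and C3-C4, and each joins a ring carbon of the pyrone to a carbon of the alkene. No connection between atoms is broken; what is given up is double bonds. C2-C4, C1-C6 and C9-C3 each drop to a single bond, and C6-C9 rises to a double bond. The pyrone `COC(=O)[c:1]1[cH:6][cH:9][cH:3]oc1=O` is a lactone ring. Its ring runs from C1 through the lactone carbonyl carbon and the ring oxygen to C3, then over C9 and C6 back to C1. C1 carries the methyl ester group and no hydrogen, while C3, C9 and C6 carry one hydrogen each. The alkene `C/[CH:4]=[CH:2]/SC` is an open chain: C2 carries a methylsulfanyl group and one hydrogen, C4 a methyl group and one hydrogen, and these two groups are drawn trans across C2-C4. The product `COC(=O)[C@:1]12[CH:6]=[CH:9][C@H:3](OC1=O)[C@H:4](C)[C@H:2]2SC` is a bicyclic lactone with C1 and C3 as its bridgeheads. The bridges that link them are the lactone carbonyl carbon with the ring oxygen, C6 with C9, and C2 with C4. The carbon bearing the methylsulfanyl group, C2, is bonded to C1, which bears the ester group, and the carbon bearing the methyl group, C4, is bonded to C3, which bears the ring oxygen. C1, C2, C3 and C4 are all drawn as stereocentres in the product. Electronic energies in the gas phase are used throughout; a reaction energy is the difference between the separate, relaxed molecules of the two sides; both levels are run on one set of geometries, from B3LYP-D3(BJ)/def2-SVP. This step's reaction energy reads -26.1 kcal/mol at M06-2X/def2-TZVP and -31.1 kcal/mol at ωB97M-V/def2-TZVP; the shift is -5.0 kcal/mol. For this class (317 counted steps), the median shift is -4.1 kcal/mol and eight of ten fall between -4.7 kcal/mol and -3.5 kcal/mol; among those counted, this step lies under that span. On a further step of the class, its reaction energy at M06-2X/def2-TZVP less 4.1 kcal/mol stands for the one at ωB97M-V/def2-TZVP, allowing 0.6 kcal/mol (how far the span above reaches from its median); the margin is on the shift between the two levels alone, not on how accurate either level is. Worked on this step, -26.1 kcal/mol less 4.1 kcal/mol makes -30.2 kcal/mol; the value computed at ωB97M-V/def2-TZVP is -31.1 kcal/mol, 0.9 kcal/mol away, outside the margin.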